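What could the forecaster see, and what could it not? It had the drawn structures of the step and the list of bonds that change, and it knew the level and the medium that were asked for. It had no energy, no distance and no bond order from the calculation. The drawing comes to this: `C=[C:4]1[O:9][C:3](=O)[C@:8]1(C)C(F)F>>C=[C:4]=[O:9].C[C:8](C(F)F)=[C:3]=O`. As drawn, from left to right, this step is a [2+2] cycloreversion of a 4-alkylidene beta-lactone to two ketenes.

What does the drawing alone tell? The ring holds four atoms, C4, O9, C3 and C8. C4 carries the exocyclic methylene group, C3 carries the carbonyl oxygen, and C8 carries a methyl group and a difluoromethyl group. Two ring bonds must break, C8-C4 and C3-O9, and the two remaining ring bonds, C8-C3 and O9-C4, each rise to a double bond. C4 and O9 leave as the parent ketene, while C8 and C3 leave as the disubstituted ketene.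

What the drawing leaves open is the cost of the step and the shape of its saddle point. The forecaster reasoned that opening the ring while two cumulated systems are built should be thermally demanding. It reasoned that the disubstituted product ketene should lower the barrier somewhat. It judged that the difluoromethyl group would bring no large further drop. The forecaster thought that C3-O9 should be the weaker, more polarized bond and should stretch furthest. C8-C4 was expected to stretch slightly less. The forecaster pictured both bonds as partly broken and the new double bonds as partly formed. It concluded that the transition state should stand in the middle of the path.

How long are the two bonds before anything moves? The optimised reactant has a C8-C4 distance of 1.52 Å at the reactant end of the path and a C3-O9 distance of 1.39 Å. Is there a saddle point to set against these? The calculation locates a transition state with a single imaginary frequency of 337i cm-1. The carbon-carbon bond there shows a C8-C4 distance of 1.71 Å at the transition state; the forecast of 1.97 Å for C8-C4 came out 0.26 Å too long. Turning to the carbon-oxygen bond, the structure has a C3-O9 distance of 2.41 Å; the forecast of 2.05 Å for C3-O9 came out 0.36 Å too short. How is the motion along that mode divided? Of the stretching of the two breaking bonds in the imaginary mode, C8-C4 makes up 42%.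

Lengths alone leave the price open. How high is the climb? What follows is electronic energy at ωB97M-V/def2-TZVP on geometries from B3LYP-D3(BJ)/def2-SVP in the gas phase wherever nothing else is named, with each barrier counted from the minimum at the reactant end of the path. Across the whole step the calculation gives a 24.3 kcal/mol reaction energy in electronic energy between the minima at the two ends of the path at ωB97M-V/def2-TZVP//B3LYP-D3(BJ)/def2-SVP in the gas phase. The climb comes out as a barrier of 49.6 kcal/mol in electronic energy above the minimum at the reactant end of the path at ωB97M-V/def2-TZVP//B3LYP-D3(BJ)/def2-SVP in the gas phase. The blind forecast of 38.0 kcal/mol for the barrier in electronic energy above the minimum at the reactant end of the path at ωB97M-V/def2-TZVP//B3LYP-D3(BJ)/def2-SVP in the gas phase came out 11.6 kcal/mol too low.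

What remains is the shape of the transition state, and that needs a measure of how far each bond has come. By bond order is meant the Wiberg bond order in the IAO basis, by charge the IAO charge, at B3LYP-D3(BJ)/def2-SVP. The two breaking bonds carry a bond order of 0.64 for C8-C4 at the transition state and a bond order of 0.13 for C3-O9. The two remaining ring bonds carry a bond order of 1.19 for C8-C3 and a bond order of 1.46 for O9-C4. Measured along the whole path, C8-C4 has made 34% of its change in bond order, and C3-O9 has made 87% of its change in bond order. On average the two breaking bonds stand at 60% of their change in bond order. The calculation assigns a synchronicity of 0.56 at the transition state. Does charge move on the way there? The ring oxygen shows O9 with a charge of -0.32 e at the reactant end of the path and O9 with a charge of -0.54 e at the transition state. And the sequence of events? Along the path the bonds change in one stage, and along the path C3-O9 changes before C8-C4. The blind forecast that the transition state would be central does not hold: this is a late transition state.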